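The question is what the step `[CH:1]#[N+:8][CH2-:9].COC(=O)C[C:4](C)=[CH2:2]>>COC(=O)C[C@@:4]1(C)[CH:1]=[N:8][CH2:9][CH2:2]1` does: which bonds change, how high its barrier stands and how its transition state looks.

On seeing the structures the forecaster reasoned that two weak pi bonds would give way to two strong sigma bonds, and it concluded that the transition state should sit early on a strongly exothermic path. The step drawn here, read from left to right, is a 1,3-dipolar cycloaddition of a nitrile ylide to an alkene. Partner A is `[CH:1]#[N+:8][CH2-:9]`, which bears C1, N8 and C9, and partner B is `[CH2:2]=[C:4](C)CC(=O)OC`, which bears C2 and C4.

The structures can be read directly. In partner A, C1 and C9 are the two ends of the chain through N8. In partner B, C2 is the unsubstituted end of the double bond, and C4 carries the methyl group and the methylene that leads to the ester group. Two bonds form, C1-C4 and C9-C2, and C4-C2 drops to a single bond while C1-N8 drops from a triple to a double bond. The product contains a five-membered ring with a carbon-nitrogen double bond, and its ring carbon with the methyl group is quaternary.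

The forecaster judged partner A to be a strongly nucleophilic dipole with the largest coefficient of its occupied orbital on C9, but was probably mistaken about that coefficient, which in a simple nitrile ylide is usually placed on the nitrile carbon, C1. It reasoned that the methylene spacer would insulate the ester group of partner B. It inferred that partner B would act as an ordinary alkene, and that the occupied orbital of partner A would drive the interaction. The forecaster expected a barrier somewhat above that of a plain terminal alkene, because C4 would become a quaternary centre and C1 would have to push against the methyl group and the side chain with the ester. The forecaster reasoned that C9-C2 should be the shorter forming bond at the transition state, since it would join what the forecaster took for the most nucleophilic carbon of the dipole to the unsubstituted alkene carbon. The forecaster expected C1-C4 to be the longer one, since it would form at the disubstituted carbon.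

The calculation takes these questions one at a time, starting with the energies. Unless something else is named, an energy here is an electronic energy at ωB97M-V/def2-TZVP on geometries from B3LYP-D3(BJ)/def2-SVP in the gas phase and a barrier is counted from the separated molecules. Across the whole step the calculation gives a reaction energy of -75.6 kcal/mol at ωB97M-V/def2-TZVP//B3LYP-D3(BJ)/def2-SVP in the gas phase, in electronic energy, between the separate, relaxed molecules of the two sides. For the climb to the saddle point, the geometry method alone yields a barrier of 5.2 kcal/mol at B3LYP-D3(BJ)/def2-SVP in the gas phase, in electronic energy, above the separated molecules. The height that answers the question is a barrier of 8.3 kcal/mol at ωB97M-V/def2-TZVP//B3LYP-D3(BJ)/def2-SVP in the gas phase, in electronic energy, above the separated molecules. The blind forecast of 11.0 kcal/mol for the barrier in electronic energy above the separated molecules at ωB97M-V/def2-TZVP//B3LYP-D3(BJ)/def2-SVP in the gas phase turned out 2.7 kcal/mol too high.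

The geometry of the saddle point comes next. The optimised structure has a C1-C4 distance of 2.40 Å at the transition state. The forecast of 2.45 Å for C1-C4 turned out 0.05 Å too long, which counts as a hit. The other forming bond stands at a C9-C2 distance of 2.46 Å. The forecast of 2.15 Å for C9-C2 turned out 0.31 Å too short. The path ends with a C1-C4 distance of 1.53 Å at the product end of the path and a C9-C2 distance of 1.55 Å.

The question then turns to how the two partners meet. Their frontier orbitals include the HOMO of partner A at -5.8 eV at B3LYP-D3(BJ)/def2-SVP and the LUMO of partner B at 0.1 eV at B3LYP-D3(BJ)/def2-SVP. Across the two possible pairings, the gap from the HOMO of partner A to the LUMO of partner B at B3LYP-D3(BJ)/def2-SVP, 5.9 eV, is smaller than the gap from the HOMO of partner B to the LUMO of partner A at B3LYP-D3(BJ)/def2-SVP, 6.5 eV. Reshaping the partners has its price: the electronic distortion energy of partner A at B3LYP-D3(BJ)/def2-SVP in the gas phase, 11.7 kcal/mol, is larger than that of partner B, 7.8 kcal/mol. Against that price stands an electronic interaction energy of -14.4 kcal/mol between the two distorted partners at the transition state at B3LYP-D3(BJ)/def2-SVP in the gas phase.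

Charge and bonding at the saddle point remain to be read. By bond order is meant the Wiberg bond order in the IAO basis, by charge the IAO charge, at B3LYP-D3(BJ)/def2-SVP. Partner A has given up 0.09 e of charge at the transition state, and partner B has taken up 0.09 e of charge at the transition state. The atom C1 starts with -0.22 e on C1 at the reactant end of the path and arrives at -0.11 e on C1 at the transition state. Its partner in the dipole starts with -0.29 e on C9 at the reactant end of the path and arrives at -0.22 e on C9 at the transition state.

The forming bonds reach a bond order of 0.24 for C1-C4 and a bond order of 0.26 for C9-C2. Among the bonds already present, the saddle point has a bond order of 1.64 for C4-C2 and a bond order of 1.46 for N8-C9. Along the path the bonds change in one stage, and along the path C9-C2 and C1-C4 change together. C1-C4 stands at 25% of its change in bond order at the transition state, and C9-C2 stands at 26% of its change in bond order. On average the two forming bonds stand at 25% of their change in bond order. The blind forecast that the transition state would be early holds: this is an early transition state.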